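Start with the groups that sit on and next to the reacting atoms in this reaction as drawn: `C1CC1[N+:8](=[CH2:9])[O-:3].C/[CH:6]=[CH:4]/C=O>>C[C@H:6]1[O:3][N:8](C2CC2)[CH2:9][C@@H:4]1C=O`. As drawn, from left to right, this step is a 1,3-dipolar cycloaddition of a nitrone to an alkene.

What sits on the nitrogen of the nitrone? You find three neighbours at N8: a cyclopropyl ring, attached through one of its carbons; the oxygen O3; and C9, an unsubstituted methylene end. N8 carries the formal plus charge and O3 the formal minus charge, and C9-N8 is drawn as a double bond.

And the alkene? Its double bond, C4-C6, has one hydrogen on each carbon. C6 also carries a methyl group, and C4 carries a formyl group. These two groups stand trans across the double bond as drawn.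

Which bonds change? Two bonds form, and each joins one molecule to the other. C9-C4 is a new bond between the methylene end and the carbon with the formyl group. O3-C6 is a new bond between the oxygen and the carbon with the methyl group. C9-N8 drops to a single bond, and C4-C6 drops to a single bond as well. At the saddle point, the reacting atoms form a ring of five atoms, and the shape is exo, with the formyl group s-trans to the C4-C6 double bond.

What is new in the product? You now have a neutral five-membered ring, running through O3, N8, C9, C4 and C6. C6 now bears O3, and C4 bears C9, and both are drawn as stereocentres.

Electronic energies in the gas phase, barriers from the separated molecules; both levels on geometries from B3LYP-D3(BJ)/def2-SVP. 8.8 kcal/mol at B3LYP-D3(BJ)/def2-SVP, 12.7 kcal/mol at B3LYP-D3(BJ)/def2-TZVP: this step's barrier moves by +3.9 kcal/mol between the two. Among the 299 steps of its class computed alike the median move is +5.5 kcal/mol; between +4.3 kcal/mol and +6.6 kcal/mol lie eight of ten: this step lies under the lower end of that span. A next step of this class computed alike: its barrier at B3LYP-D3(BJ)/def2-SVP plus the class's median, give or take 1.2 kcal/mol, is what to expect at B3LYP-D3(BJ)/def2-TZVP: it held in eight of ten or more of these steps. For this step the sum did not come within the allowance: 14.3 kcal/mol, 1.6 kcal/mol from its barrier at B3LYP-D3(BJ)/def2-TZVP.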